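The groups on the reacting atoms of this case can be read directly from the two drawn partners. In `C[C:5]#[N+:2][S-:6]`, C5 carries a methyl group and is joined by a triple bond to N2, which bears the formal positive charge. S6 stands at the other end of this three-atom chain, bears the formal negative charge and has N2 as its only bonded neighbour. In `O=C/[CH:1]=[CH:3]/c1ccco1`, C1 and C3 are the two carbons of a double bond, and each carries one hydrogen. C1 also carries the formyl group, and C3 carries the furan ring, attached through the ring carbon next to the ring oxygen.

The reaction as drawn is `C[C:5]#[N+:2][S-:6].O=C/[CH:1]=[CH:3]/c1ccco1>>C[C:5]1=[N:2][S:6][C@@H:3](c2ccco2)[C@@H:1]1C=O`. The chain C5, N2, S6 adds across the double bond through both of its ends. Two bonds form: C5-C1 and S6-C3. C5-N2 drops to a double bond, and C1-C3 drops to a single bond. Reading around the product ring gives C5, N2, S6, C3 and C1, a ring of five atoms that closes at C5. The sulfur is thus bonded to the carbon bearing the furan ring, and the carbon bearing the methyl group is bonded to the carbon bearing the formyl group. The product carries no formal charges, and C1 and C3 are drawn as stereocentres. The methyl group, the formyl group and the furan ring come through the step intact, on the same atoms as in the partners.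

How high is the barrier to this ring closure, and how far does that figure differ from one setting to another?

No structure was relaxed in a solvent: each number there rests on single points at the gas-phase geometries and is set against the gas phase; energies are electronic, at B3LYP-D3(BJ)/def2-SVP, the barrier counted from the complex of the two partners; 0.5 kcal/mol or less counts as about the same. The calculation gives this step a barrier of 11.0 kcal/mol in the gas phase. In the conductor-like model acetonitrile raises the barrier by 1.7 kcal/mol and toluene raises it by 0.9 kcal/mol. In SMD acetonitrile raises the barrier by 1.9 kcal/mol and toluene raises it by 1.5 kcal/mol. The two continuum models part most for toluene: SMD gives a barrier 0.6 kcal/mol higher than the conductor-like model. The charges are IAO charges. The labelled atoms are C5, the carbon bearing the methyl group, N2 and S6 of the one partner, and C1 and C3, the carbons bearing the formyl group and the furan ring, of the other; at them C5-C1 and S6-C3 form, C5-N2 drops to a double bond and C1-C3 drops to a single bond. At the transition state the labelled atoms bear about as much charge, signs aside, as at the reactant end of the path. Take 100 steps computed alike whose labelled atoms bear about as much charge, signs aside, at the transition state: acetonitrile in the conductor-like model lowers the barrier in 51 of them, leaves it about the same in 33 and raises it in 16; this step is among the 16 with the higher barrier; in SMD acetonitrile raises this step's barrier.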